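Two bonds have to break in `CC(=O)c1ccc([N:4]2[CH2:7][CH2:2][C:5]2=O)cc1>>CC(=O)c1ccc([N:4]=[C:5]=O)cc1.[CH2:7]=[CH2:2]`: C2-C5 and C7-N4. The step drawn here, read from left to right, is a [2+2] cycloreversion of a beta-lactam to an alkene and an isocyanate. The reactant `CC(=O)c1ccc([N:4]2[CH2:7][CH2:2][C:5]2=O)cc1` holds a four-membered ring of one nitrogen and three carbons, N4, C7, C2 and C5 in that order round the ring. The ring bonds C2-C7 and N4-C5 are single bonds in the reactant. C5 is the carbonyl carbon of the ring amide, and it bears a double bond to its oxygen. C7 and C2 are methylene carbons, each with two hydrogens and no other substituent. N4 bears no hydrogen: its third bond goes to a benzene ring, and that ring carries an acetyl group para to N4. Two molecules come out of the one. C2-C7 rises to a double bond in ethylene, `C=C`. N4-C5 rises to a double bond in the isocyanate `CC(=O)c1ccc([N:4]=[C:5]=O)cc1`, where C5 bears two double bonds, one to N4 and one to oxygen. Barriers from the reactant at its lowest located minimum, in electronic energy, in the gas phase, on geometries optimised at B3LYP-D3(BJ)/def2-SVP. This step's barrier is 58.5 kcal/mol at B3LYP-D3(BJ)/def2-SVP and 53.5 kcal/mol at B3LYP-D3(BJ)/def2-TZVP: it moves by -5.0 kcal/mol. In its class, 43 steps computed alike, the same change comes to -4.8 kcal/mol in the median and to between -5.3 kcal/mol and -4.2 kcal/mol in eight of ten: this step lies inside that span. Add the class's median to a barrier at B3LYP-D3(BJ)/def2-SVP: in eight of ten or more of these steps the sum lay within 0.6 kcal/mol of the barrier at B3LYP-D3(BJ)/def2-TZVP; on a next step of the class allow for as much. This step's own barriers, 58.5 kcal/mol at B3LYP-D3(BJ)/def2-SVP and 53.5 kcal/mol at B3LYP-D3(BJ)/def2-TZVP, differ by 5.0 kcal/mol; adding the median gives 53.7 kcal/mol and leaves 0.2 kcal/mol: within the allowance. This step belongs to the 43 steps counted.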